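`COC(=O)C[C:2]#[N+:5][S-:9].C1CC1[CH:8]=[CH2:7]>>COC(=O)C[C:2]1=[N:5][S:9][CH2:7][C@@H:8]1C1CC1`

`COC(=O)C[C:2]#[N+:5][S-:9].C[Se][CH:8]=[CH2:7]>>COC(=O)C[C:2]1=[N:5][S:9][CH2:7][C@H:8]1[Se]C`

Read from left to right, both reactions drawn here are of one class: each is a 1,3-dipolar cycloaddition of a nitrile sulfide to an alkene.

The single change between the two structures is the group on C8: a cyclopropyl ring in the cyclopropyl member, and a methylseleno group, bound through selenium, in the methylseleno member. C8 is itself a reacting atom, so the changed group sits directly on an atom that takes up a new bond. The alkene carbons are C8, which bears that group and one hydrogen, and C7, a terminal methylene end. The other partner, the same in both members, is a nitrile sulfide: C2 is triply bonded to N5, which carries a formal positive charge, and N5 is bonded to S9, which carries a formal negative charge. A methylene group links C2 to a methyl ester group. In both members C2-C8 forms and S9-C7 forms. C2-N5 drops to a double bond, and C8-C7 drops to a single bond. Each product is a dihydroisothiazole, a five-membered ring of three carbons, one nitrogen and one sulfur. This ring runs through C2, N5, S9, C7 and C8, with the ester side chain on C2 and the changed group on C8, a stereocentre in the product.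

The two barriers have the same kind of zero: the separated molecules; no structure is optimised anew in the solvent model: the geometries are the gas-phase ones; electronic energy and the level B3LYP-D3(BJ)/def2-SVP apply to every barrier here; which barrier is the lower is said only for gaps over 1.0 kcal/mol. In the gas phase the barrier is 4.0 kcal/mol for the cyclopropyl member and 2.0 kcal/mol for the methylseleno member: the methylseleno member has the lower barrier, by 2.0 kcal/mol. In a conductor-like polarizable continuum model of toluene the calculation gives 5.7 kcal/mol for the cyclopropyl member and 4.6 kcal/mol for the methylseleno member: the two lie 1.1 kcal/mol apart, and the methylseleno member has the lower barrier. From the gas phase to the conductor-like model of toluene the cyclopropyl member's barrier moves by +1.7 kcal/mol and the methylseleno member's by +2.6 kcal/mol; taken as the methylseleno member's barrier less the cyclopropyl member's, the gap is -2.0 kcal/mol in the gas phase and -1.1 kcal/mol in the conductor-like model of toluene, a move of 0.9 kcal/mol. With 522 pairs of 364 reactions of this class counted, the median size of a barrier's move is 1.5 kcal/mol, that of a gap's move 0.3 kcal/mol; 0.6 kcal/mol or less is the move of eight gaps in ten; of the 284 pairs whose gap is called in the gas phase, the order in the conductor-like model of toluene is the same in 258, the reverse in none and too close to call in 26; this pair is among those counted. Where a further pair of the class comes in, the gap in the gas phase stands for the gap in the conductor-like model of toluene, give or take 0.6 kcal/mol in eight cases of ten; a single barrier is another matter: its median move, 1.5 kcal/mol, is at least twice the gap's, 0.3 kcal/mol; how true the continuum model is lies outside these numbers. With 0.9 kcal/mol, the move of this pair's gap lies beyond the allowance of 0.6 kcal/mol; the methylseleno member has the lower barrier in the gas phase and in the conductor-like model of toluene alike: the order holds.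

How often such an estimate holds was counted on some computed cases of the class; for further cases it may hold less often.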